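What sits on the reacting atoms? In the reactant `[H]/[N:8]=[NH+:6]/[C-:4](C)CC(C)C` the carbon C4 is drawn with a negative formal charge and bears a methyl group and an isobutyl group. Its neighbour N6 carries a hydrogen and the positive formal charge, and it is drawn with a double bond to N8, which carries a hydrogen of its own. The three atoms stand in a row, with N6 in the middle.

Which bonds have to change? In the product `CC(C)C[C:4]1(C)[NH:6][NH:8]1` the two outer atoms of that row are joined, so C4-N8 forms and a ring of three atoms closes. As drawn, no bond breaks. N6-N8 drops to a single bond, and both formal charges are gone in the product.

What would one expect from the structures alone? The forecaster reasoned that the two alkyl groups on the carbon should make a negative charge there costly, and that neither nitrogen has a group that could spread charge. It reasoned that the open form should therefore lie high against the neutral ring. The forecaster concluded that the closure should need only a small climb, and it thought that the cost would lie in turning the terminal groups and in giving up the conjugation of the three-atom system. The forecaster pictured a saddle point at which the two outer atoms would still be far apart, with the new bond expected to be clearly longer than a ring bond.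

How close are the two outer atoms at the saddle point? The calculation gives a C4-N8 distance of 2.07 Å at the transition state. On this distance: the forecast of 1.98 Å for C4-N8 was 0.09 Å too short, which counts as a hit.

How far has the bonding changed there? A word on the quantities comes beforehand: the charges are IAO charges and the bond orders are of Wiberg's kind, in the IAO basis, at B3LYP-D3(BJ)/def2-SVP on the data set's geometries. On the new bond the calculation gives a bond order of 0.52 for C4-N8 at the transition state, and C4-N8 stands at 25% of its change in bond order. The other two ring bonds show a bond order of 1.27 for C4-N6 and a bond order of 1.04 for N6-N8.

Where does the charge sit on the two atoms that are to be joined? The calculation puts 0.25 e on C4 and -0.55 e on N8.

Which side does the saddle point look like? On its position: the transition state is early.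

How high is the climb? The convention for the energies is this: barriers are counted from the reactant as the data set optimised it on its own; unless something else is named they are given in electronic energy, in the gas phase, at B3LYP-D3/TZVP. Bond orders and charges are ours, at B3LYP-D3(BJ)/def2-SVP on the geometries of the RGD1 data set; the energies are that set's own, at B3LYP-D3/TZVP; the set assigned the saddle point to this reaction with a trained classifier, and it reports no path followed from it at a DFT level. The data set lists this step in the opposite direction: the side told here as the reactant is the one that it lists as the product, and the barrier told here is counted from the data set's own energies of the saddle point and of that side. For the ring closure the calculation gives a 38.7 kcal/mol barrier in electronic energy at B3LYP-D3/TZVP in the gas phase (above the reactant as the data set optimised it on its own). On the barrier: the blind forecast of 14.0 kcal/mol for the barrier in electronic energy at B3LYP-D3/TZVP in the gas phase (above the reactant as the data set optimised it on its own) was 24.7 kcal/mol too low.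

How do the two sides compare? The calculation gives a reaction energy in electronic energy at B3LYP-D3/TZVP in the gas phase (between the molecules of the two sides, each as the data set optimised it on its own) that comes to -4.8 kcal/mol.

What does the way back cost? Opening the ring again has, by the calculation, a 43.5 kcal/mol reverse barrier in electronic energy at B3LYP-D3/TZVP in the gas phase (above the product as the data set optimised it on its own).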